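`C[CH2:6][OH:1].FC(F)(F)[C:2](C1OCCO1)=[O:9]>>C[CH:6]=[O:1].FC(F)(F)[C@H:2](C1OCCO1)[OH:9]`

`C[CH2:6][OH:1].N#Cc1cccc([C:2](C(F)(F)F)=[O:9])c1>>C[CH:6]=[O:1].N#Cc1cccc([C@H:2](C(F)(F)F)[OH:9])c1`

Each of the two reactions drawn here, read from left to right, is an uncatalysed transfer of two hydrogens from an alcohol to a carbonyl group.

The 1,3-dioxolan-2-yl member and the 3-cyanophenyl member share the alcohol, ethanol, and every bond change. In ethanol, the carbinol carbon C6 carries the hydroxyl oxygen O1, the hydrogen H6 and a methyl group, and O1 carries H1. The partner in each reaction is a trifluoromethyl ketone, whose carbonyl group joins C2 to O9 and whose C2 also bears the trifluoromethyl group. In both members, H6 passes from C6 to C2 and H1 passes from O1 to O9: the H6-C6 and O1-H1 bonds break, while the H6-C2 and H1-O9 bonds form. C6-O1 rises to a double bond and C2-O9 drops to a single bond.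

The one group that is changed is the remaining substituent on C2, and it sits directly on that reacting atom, where the H6-C2 bond forms. In the 1,3-dioxolan-2-yl member this substituent is a saturated five-membered ring holding two oxygens, attached to C2 through the ring carbon between them. In the 3-cyanophenyl member it is a benzene ring attached to C2 through one ring carbon, with the cyano group at the meta position. Each reaction gives acetaldehyde, which holds C6 and O1, and a secondary alcohol in which C2 bears the former H6, the hydroxyl group, the trifluoromethyl group and the changed group.

Each structure is the one optimised at B3LYP-D3(BJ)/def2-SVP, whatever the level of its energy; gaps of 1.0 kcal/mol or less are left uncalled; the kind of energy and the medium stay the same throughout: electronic energy, in the gas phase; the two barriers have the same kind of zero: the separated molecules.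

At B3LYP-D3(BJ)/def2-SVP the barrier is 10.0 kcal/mol for the 1,3-dioxolan-2-yl member and 16.6 kcal/mol for the 3-cyanophenyl member; the 1,3-dioxolan-2-yl member's is the lower by 6.6 kcal/mol.

The 1,3-dioxolan-2-yl member comes to a barrier of 17.1 kcal/mol at B3LYP-D3(BJ)/def2-TZVP, the 3-cyanophenyl member to one of 22.9 kcal/mol, a gap of 5.8 kcal/mol with the 1,3-dioxolan-2-yl member as the lower.

The barriers move by +7.1 kcal/mol for the 1,3-dioxolan-2-yl member and by +6.3 kcal/mol for the 3-cyanophenyl member between B3LYP-D3(BJ)/def2-SVP and B3LYP-D3(BJ)/def2-TZVP: the gap (the 3-cyanophenyl member's barrier less the 1,3-dioxolan-2-yl member's) goes from +6.6 kcal/mol to +5.8 kcal/mol and so moves by 0.8 kcal/mol.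

With 271 pairs of 267 reactions of this class counted, the same change of level moves a barrier by 5.6 kcal/mol in the median and a pair's gap by 0.4 kcal/mol, sizes without sign; eight of ten gaps move by 0.8 kcal/mol or less; taken over the 163 pairs whose gap is called at B3LYP-D3(BJ)/def2-SVP: the same order at B3LYP-D3(BJ)/def2-TZVP in 129, the other order in none, too close to call in 34; this pair is among those counted.

With a further pair of the class in view, the gap at B3LYP-D3(BJ)/def2-SVP stands for the gap at B3LYP-D3(BJ)/def2-TZVP, give or take 0.8 kcal/mol in eight cases of ten; the barriers themselves move at least twice as far: 5.6 kcal/mol in the median against 0.4 kcal/mol; these numbers are on the change of level alone, not on how true either level is.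

The gap of this pair moves by 0.8 kcal/mol, which lies within the 0.8 kcal/mol that covers eight cases of ten; the 1,3-dioxolan-2-yl member has the lower barrier at B3LYP-D3(BJ)/def2-SVP and at B3LYP-D3(BJ)/def2-TZVP alike: the order holds.

How often such an estimate holds was counted on some computed cases of the class; for further cases it may hold less often.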